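`O=C1CC[N+:3](=[CH2:6])[N-:7]1.C[C:9](C)=[N:1]C(F)(F)F`

Notes on one saddle point, for later. In the first molecule the methylene carbon C6 is double-bonded to the positively charged ring nitrogen N3. Right next to N3 stands N7, the negatively charged nitrogen, and N7 is also bonded to the carbonyl carbon of the ring. That ring has five members. In the second molecule C9 carries two methyl groups and a double bond to N1, and N1 carries the trifluoromethyl group. The whole step as drawn: `O=C1CC[N+:3](=[CH2:6])[N-:7]1.C[C:9](C)=[N:1]C(F)(F)F>>C[C:9]1(C)[N:7]2C(=O)CC[N:3]2[CH2:6][N:1]1C(F)(F)F`.

C6-N1 forms and N7-C9 forms. C6-N3 drops to a single bond, and N1-C9 drops to a single bond. The product has two five-membered rings that share a nitrogen-nitrogen bond. The step drawn here, read from left to right, is a 1,3-dipolar cycloaddition of an azomethine imine to an imine.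

The saddle point, exo in shape, and the minima on both sides were optimised at B3LYP-D3(BJ)/def2-SVP in the gas phase. Every other level here is a single point on those geometries. How high is the barrier at the geometry's own level? What does each single point do to that number, and in which direction? What reaction energy comes out at each level?

A note on reading the energies: what follows is electronic energy at B3LYP-D3(BJ)/def2-SVP in the gas phase, with each barrier counted from the separated molecules, wherever nothing else is named.

The shifts come before the barriers. The first level to try keeps the name of the geometry's own level and changes the basis set. In the calculation, with B3LYP-D3(BJ)/def2-SVP as the reference, B3LYP-D3(BJ)/6-31G(d)//B3LYP-D3(BJ)/def2-SVP moves the barrier, counted from the separated molecules, by no more than 1.0 kcal/mol, in electronic energy in the gas phase: the two values count as about the same.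

Next come two levels that share one functional and differ in basis set. With B3LYP-D3(BJ)/def2-SVP as the reference, M06-2X/6-311+G(d,p)//B3LYP-D3(BJ)/def2-SVP gives a barrier, counted from the separated molecules, that is 2.4 kcal/mol higher, in electronic energy in the gas phase. Its partner is the level with the triple-zeta name. With B3LYP-D3(BJ)/def2-SVP as the reference, M06-2X/def2-TZVP//B3LYP-D3(BJ)/def2-SVP gives a barrier, counted from the separated molecules, that is 6.0 kcal/mol higher, in electronic energy in the gas phase.

Two levels remain, each with a functional of its own. With B3LYP-D3(BJ)/def2-SVP as the reference, PBE0-D3(BJ)/def2-TZVP//B3LYP-D3(BJ)/def2-SVP gives a barrier, counted from the separated molecules, that is 5.2 kcal/mol higher, in electronic energy in the gas phase. Last, with B3LYP-D3(BJ)/def2-SVP as the reference, ωB97X-D/def2-TZVP//B3LYP-D3(BJ)/def2-SVP gives a barrier, counted from the separated molecules, that is 8.0 kcal/mol higher, in electronic energy in the gas phase.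

Now the barriers themselves, in the same order of levels. On the geometries optimised at B3LYP-D3(BJ)/def2-SVP, the saddle point's and those of the minima on both sides, the barrier in electronic energy above the separated molecules in the gas phase comes to 2.6 kcal/mol at B3LYP-D3(BJ)/def2-SVP, 3.6 kcal/mol at B3LYP-D3(BJ)/6-31G(d), 5.0 kcal/mol at M06-2X/6-311+G(d,p), 8.6 kcal/mol at M06-2X/def2-TZVP, 7.8 kcal/mol at PBE0-D3(BJ)/def2-TZVP and 10.6 kcal/mol at ωB97X-D/def2-TZVP.

What about the two ends of the step, the separate molecules on each side? The starting value for this saddle point's own geometries is a -33.9 kcal/mol reaction energy at B3LYP-D3(BJ)/def2-SVP in the gas phase, in electronic energy, between the separate, relaxed molecules of the two sides. The level with the changed basis set gives a -30.7 kcal/mol reaction energy at B3LYP-D3(BJ)/6-31G(d)//B3LYP-D3(BJ)/def2-SVP in the gas phase, in electronic energy, between the separate, relaxed molecules of the two sides. The pair that shares one functional comes to a -34.4 kcal/mol reaction energy at M06-2X/6-311+G(d,p)//B3LYP-D3(BJ)/def2-SVP in the gas phase, in electronic energy, between the separate, relaxed molecules of the two sides and a -31.4 kcal/mol reaction energy at M06-2X/def2-TZVP//B3LYP-D3(BJ)/def2-SVP in the gas phase, in electronic energy, between the separate, relaxed molecules of the two sides. The remaining two levels close the round with a -31.7 kcal/mol reaction energy at PBE0-D3(BJ)/def2-TZVP//B3LYP-D3(BJ)/def2-SVP in the gas phase, in electronic energy, between the separate, relaxed molecules of the two sides and a -31.2 kcal/mol reaction energy at ωB97X-D/def2-TZVP//B3LYP-D3(BJ)/def2-SVP in the gas phase, in electronic energy, between the separate, relaxed molecules of the two sides.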